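`CC[N+:8](=[CH2:1])[O-:7].N#C[C:2](C#N)=[CH2:4]>>CC[N:8]1[CH2:1][CH2:4][C:2](C#N)(C#N)[O:7]1`

`c1ccc([N+:8](=[CH2:1])[O-:7])cc1.N#C[C:2](C#N)=[CH2:4]>>N#C[C:2]1(C#N)[O:7][N:8](c2ccccc2)[CH2:1][CH2:4]1`

One class holds both reactions shown: taken from left to right as drawn, either one is a 1,3-dipolar cycloaddition of a nitrone to an alkene.

The ethyl member has an ethyl group on N8 and the phenyl member has a phenyl group there; that is the one change between the two drawings. On the left-hand side of each reaction stand two separate molecules. One is the nitrone: C1 is a methylene carbon double-bonded to N8, and N8 carries a formal positive charge and also holds O7, which carries a formal negative charge. The other is the alkene: C4 is a methylene carbon double-bonded to C2, and C2 bears two cyano groups. On the right-hand side of each reaction stands one molecule, a saturated five-membered ring running N8, C1, C4, C2, O7 and back to N8, with no formal charges. Two bonds are new on that side: C1-C4 forms between the two methylene carbons, and O7-C2 forms between the oxygen and the carbon with the cyano groups. C1-N8 drops to a single bond, and C4-C2 drops to a single bond. The changed group sits directly on N8, an atom whose bonds change. On the left-hand side it hangs on the charged nitrogen of the nitrone; on the right-hand side it hangs on the ring nitrogen, outside the ring. In the ethyl member N8 is bonded to a methylene carbon of the ethyl group, and in the phenyl member to a ring carbon of the phenyl group.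

Reaction energies are ranked with their signs, the more negative being the lower, and not ranked at 1.0 kcal/mol or less apart; what is compared throughout is the electronic reaction energy in the gas phase; either member's reaction energy is a difference between the separate, relaxed molecules of the two sides: right-hand side less left-hand side; the same structures, those optimised at B3LYP-D3(BJ)/def2-SVP, are used at both levels.

For the reaction energy at B3LYP/def2-SVP the calculation returns -17.4 kcal/mol for the ethyl member and -20.5 kcal/mol for the phenyl member; the phenyl member's reaction energy is the lower of the two, by 3.1 kcal/mol.

The ethyl member's reaction energy at B3LYP-D3(BJ)/def2-SVP amounts to -24.2 kcal/mol, the phenyl member's to -28.1 kcal/mol; the two differ by 3.9 kcal/mol, with the phenyl member the lower.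

Subtracting the ethyl member's reaction energy from the phenyl member's gives the energy of a formal exchange: the phenyl member's reaction forwards, the ethyl member's backwards.

On going from B3LYP/def2-SVP to B3LYP-D3(BJ)/def2-SVP the reaction energy of the ethyl member shifts by -6.8 kcal/mol, the one of the phenyl member by -7.6 kcal/mol; the difference was -3.1 kcal/mol and becomes -3.9 kcal/mol: a change of 0.8 kcal/mol.

The count for this class covers 286 pairs built from 353 reactions: this change of level shifts a reaction energy by 6.9 kcal/mol and the difference within a pair by 0.7 kcal/mol, median sizes; in eight pairs out of ten the difference changes by at most 1.4 kcal/mol; a lower member can be named at B3LYP/def2-SVP in 188 pairs: at B3LYP-D3(BJ)/def2-SVP the same member is lower in 165, the other in 2, and the call is too close in 21; that count includes this pair.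

For one more pair from the class, no correction is applied: the difference at B3LYP/def2-SVP is taken over at B3LYP-D3(BJ)/def2-SVP, and eight times out of ten that misses by 1.4 kcal/mol or less; the lower member stays the lower in 165 of 188 pairs that can be ranked; single reaction energies are shifted at least twice as much, 6.9 kcal/mol against 0.7 kcal/mol in the median; agreement between the two settings is counted; the accuracy of either level is a separate matter.

Carried over unchanged, this pair's difference would be off by 0.8 kcal/mol, within the 1.4 kcal/mol allowed; the phenyl member stays the lower member, at B3LYP/def2-SVP and at B3LYP-D3(BJ)/def2-SVP.

How often such an estimate holds was counted on some computed cases of the class; for further cases it may hold less often.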